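A: The step as drawn is `COC(=O)c1ccc([CH2:8][C:6]Cl)cc1>>COC(=O)c1ccc(/[CH:8]=[CH:6]/Cl)cc1`. Start with C6 on the left. It carries the chlorine, it is bonded to C8, and it has no hydrogen of its own. C8 carries two hydrogens, one of them H8, and it is bonded to the benzene ring. At the ring position opposite C8 stands the methyl ester group.

B: So the chlorine stands on one of the reacting carbons and the ring on the other. What do the same atoms look like on the right?

A: C6 now bears the former H8 beside the chlorine. C8 keeps its second hydrogen and the ring. The two carbons are drawn with a double bond between them, and the ester group stands where it stood.

B: Then the changes read like this: H8-C8 breaks, H8-C6 forms, and C8-C6 rises to a double bond. What class of step is that?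

A: The step drawn here, read from left to right, is a 1,2-shift of hydrogen in a singlet carbene. The path runs in one stage.

B: Everything turns on H8, then, and the two atoms it moves between are C8 and C6. What conventions go with the numbers?

A: Here energies are given in electronic energy at B3LYP-D3(BJ)/def2-SVP in the gas phase, unless something else is named, and a barrier is counted from the minimum at the reactant end of the path. Further, bond orders are Wiberg bond orders in the IAO basis.

B: Take the two bonds at H8. Where do H8-C6 and H8-C8 stand at a point near the opening of the stretch in which they change?

A: The calculation finds that at 6% of the stretch of the path in which the bonds change the electronic energy at B3LYP-D3(BJ)/def2-SVP in the gas phase is 2.3 kcal/mol above the minimum at the reactant end of the path, with H8-C6 at 1.79 Å (bond order 0.11), H8-C8 at 1.14 Å (0.79).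

B: Now the atoms C8, C6 and H8 at the top of the path. Where does the transition state lie?

A: In the calculation, the transition state comes at 50% of the stretch of the path in which the bonds change.

B: How far have H8-C6 and H8-C8 come there by bond order, taken as a pair?

A: The two forming and breaking bonds have made 43% of their change in bond order at the transition state, on average: by that measure (under 40% early, over 60% late) it is central; where it lies on the way, in per cent of the stretch, is another measure.

B: How high does the path climb to reach that point?

A: The climb comes out as a barrier of 8.2 kcal/mol in electronic energy above the minimum at the reactant end of the path at B3LYP-D3(BJ)/def2-SVP in the gas phase. Beside it stands a barrier of 8.7 kcal/mol in electronic energy above the minimum at the reactant end of the path at ωB97M-V/def2-TZVP//B3LYP-D3(BJ)/def2-SVP in the gas phase.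

B: And the atoms at that saddle point? What are the distances from H8 to C6 and to C8?

A: There, at 50% of the stretch of the path in which the bonds change the electronic energy at B3LYP-D3(BJ)/def2-SVP in the gas phase is 8.2 kcal/mol above the minimum at the reactant end of the path, with H8-C6 at 1.35 Å (bond order 0.42), H8-C8 at 1.29 Å (0.48). At 50% of that stretch the path is not yet at its end: the energy there lies 73.3 kcal/mol above the minimum at the product end of the path. The step has a reaction energy of -65.1 kcal/mol in electronic energy between the minima at the two ends of the path at B3LYP-D3(BJ)/def2-SVP in the gas phase.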